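`F/[CH:1]=[CH:6]/[O:4][CH2:7][CH:8]=[CH2:2]`

Let us draw the ring of atoms in which the bonds change: C1, C6, O4, C7, C8 and C2. At the saddle point these six reacting atoms close into a ring, and the calculation finds it as a chair. The starting molecule is `F/[CH:1]=[CH:6]/[O:4][CH2:7][CH:8]=[CH2:2]`, an allyl group hanging on the oxygen of a fluorinated vinyl group. We read the connectivity off the drawing. C1 carries the fluorine and is doubly bonded to C6. C6 is bonded to O4, O4 to the methylene carbon C7, C7 to C8, and C8 is doubly bonded to the terminal methylene C2.

Now we walk round the ring. C1-C2 forms. O4-C7 breaks. C6-O4 rises to a double bond, and that gives us the aldehyde. C7-C8 rises to a double bond, which is the new terminal alkene. C1-C6 drops to a single bond. C8-C2 drops to a single bond. What we end with is `F[C@H:1]([CH2:2][CH:8]=[CH2:7])[CH:6]=[O:4]`, where C1 is now a stereocentre that bears the fluorine, the allyl group and the aldehyde carbon.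

The saddle point and the minima on both sides are optimised at B3LYP-D3(BJ)/def2-SVP, and each of the other levels we have is a single point on those structures. Before any energy goes on the board, our convention: energies are given in electronic energy at B3LYP-D3(BJ)/def2-SVP in the gas phase, unless something else is named, and a barrier is counted from the reactant at its lowest located minimum.

So what do we want to know? How high is the barrier at the level of the geometries? What does each of the other levels make of this same saddle point? And how far apart do the numbers lie?

We take the levels by name, one after another, and find that with the saddle point and the minima on both sides kept as optimised at B3LYP-D3(BJ)/def2-SVP, the barrier in electronic energy above the reactant at its lowest located minimum in the gas phase comes to 24.3 kcal/mol at B3LYP-D3(BJ)/def2-SVP, 24.4 kcal/mol at B3LYP/6-31G(d), 30.2 kcal/mol at M06-2X/def2-TZVP, 25.3 kcal/mol at PBE0-D3(BJ)/def2-TZVP, 30.8 kcal/mol at ωB97X-D/def2-SVP and 29.4 kcal/mol at ωB97X-D/def2-TZVP.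

The reaction energies get their own corner of the board. At the level of the geometries we have a -20.3 kcal/mol reaction energy in electronic energy between the separate, relaxed molecules of the two sides at B3LYP-D3(BJ)/def2-SVP in the gas phase. Next on the board is a -21.4 kcal/mol reaction energy in electronic energy between the separate, relaxed molecules of the two sides at B3LYP/6-31G(d)//B3LYP-D3(BJ)/def2-SVP in the gas phase. Then comes a -19.3 kcal/mol reaction energy in electronic energy between the separate, relaxed molecules of the two sides at M06-2X/def2-TZVP//B3LYP-D3(BJ)/def2-SVP in the gas phase. After it we write a -21.2 kcal/mol reaction energy in electronic energy between the separate, relaxed molecules of the two sides at PBE0-D3(BJ)/def2-TZVP//B3LYP-D3(BJ)/def2-SVP in the gas phase. The two remaining entries are a -21.9 kcal/mol reaction energy in electronic energy between the separate, relaxed molecules of the two sides at ωB97X-D/def2-SVP//B3LYP-D3(BJ)/def2-SVP in the gas phase and a -22.1 kcal/mol reaction energy in electronic energy between the separate, relaxed molecules of the two sides at ωB97X-D/def2-TZVP//B3LYP-D3(BJ)/def2-SVP in the gas phase.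

Now the shifts of the barrier against the geometry's own level, in the same order of names. To begin, going from B3LYP-D3(BJ)/def2-SVP to B3LYP/6-31G(d)//B3LYP-D3(BJ)/def2-SVP, in electronic energy in the gas phase, moves the barrier, counted from the reactant at its lowest located minimum, by 0.1 kcal/mol, which counts as about the same. Next, going from B3LYP-D3(BJ)/def2-SVP to M06-2X/def2-TZVP//B3LYP-D3(BJ)/def2-SVP, in electronic energy in the gas phase, raises the barrier, counted from the reactant at its lowest located minimum, by 5.9 kcal/mol. Then going from B3LYP-D3(BJ)/def2-SVP to ωB97X-D/def2-SVP//B3LYP-D3(BJ)/def2-SVP, in electronic energy in the gas phase, raises the barrier, counted from the reactant at its lowest located minimum, by 6.5 kcal/mol. And to finish the column, going from B3LYP-D3(BJ)/def2-SVP to ωB97X-D/def2-TZVP//B3LYP-D3(BJ)/def2-SVP, in electronic energy in the gas phase, raises the barrier, counted from the reactant at its lowest located minimum, by 5.1 kcal/mol.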